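Two bonds have to be made in `O=C[C:9]([CH:6]=[CH2:7])=[CH2:5].C/[N:4]=[CH:3]/C1CC1>>C[N:4]1[CH2:7][CH:6]=[C:9](C=O)[CH2:5][C@H:3]1C1CC1`: C5-C3 and C7-N4. Each of them links the two molecules. Nothing has to be cut apart, but the drawn bond pattern changes in both molecules. C3-N4 drops to a single bond. C5-C9 drops to a single bond, C6-C7 drops to a single bond, and C9-C6 rises to a double bond.

What kind of step is this, as drawn? As drawn, from left to right, this step is a hetero-Diels-Alder reaction of a diene with a heterodienophile.

Where was the geometry found? The saddle point and the minima on both sides were optimised at B3LYP-D3(BJ)/def2-SVP. At the saddle point the reacting atoms form a ring of six atoms, and the transition state is endo, with the cyclopropyl group as the reference group. Every other level here is a single point on those geometries.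

What does each of those levels do to the barrier of this one saddle point, and how high is that barrier at each of them? An energy needs its convention first: unless something else is named, barriers are counted from the separated molecules and given in electronic energy, in the gas phase, at B3LYP-D3(BJ)/def2-SVP.

Take the shifts first, with the three single points in turn. Set against B3LYP-D3(BJ)/def2-SVP, B3LYP/6-31G(d)//B3LYP-D3(BJ)/def2-SVP raises the barrier, counted from the separated molecules, by 11.8 kcal/mol; both barriers are in electronic energy in the gas phase. For the second single point, set against B3LYP-D3(BJ)/def2-SVP, PBE0-D3(BJ)/def2-TZVP//B3LYP-D3(BJ)/def2-SVP moves the barrier, counted from the separated molecules, by 0.9 kcal/mol: the two values count as about the same; both barriers are in electronic energy in the gas phase. For the third, set against B3LYP-D3(BJ)/def2-SVP, ωB97X-D/def2-SVP//B3LYP-D3(BJ)/def2-SVP raises the barrier, counted from the separated molecules, by 3.5 kcal/mol; both barriers are in electronic energy in the gas phase.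

How high, then, is the barrier itself? The optimisation leaves a barrier of 18.2 kcal/mol above the separated molecules, in electronic energy at B3LYP-D3(BJ)/def2-SVP in the gas phase. In the same order as the shifts, the single points carry a barrier of 30.0 kcal/mol above the separated molecules, in electronic energy at B3LYP/6-31G(d)//B3LYP-D3(BJ)/def2-SVP in the gas phase. Next comes a barrier of 19.1 kcal/mol above the separated molecules, in electronic energy at PBE0-D3(BJ)/def2-TZVP//B3LYP-D3(BJ)/def2-SVP in the gas phase. The third single point has a barrier of 21.7 kcal/mol above the separated molecules, in electronic energy at ωB97X-D/def2-SVP//B3LYP-D3(BJ)/def2-SVP in the gas phase.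

And the two ends of the step, the relaxed molecules on either side? Starting with the optimised structures, the calculation has a -36.7 kcal/mol reaction energy between the separate, relaxed molecules of the two sides, in electronic energy at B3LYP-D3(BJ)/def2-SVP in the gas phase. The single points, again in the same order, carry a -26.3 kcal/mol reaction energy between the separate, relaxed molecules of the two sides, in electronic energy at B3LYP/6-31G(d)//B3LYP-D3(BJ)/def2-SVP in the gas phase. Next comes a -40.6 kcal/mol reaction energy between the separate, relaxed molecules of the two sides, in electronic energy at PBE0-D3(BJ)/def2-TZVP//B3LYP-D3(BJ)/def2-SVP in the gas phase. The third single point has a -44.4 kcal/mol reaction energy between the separate, relaxed molecules of the two sides, in electronic energy at ωB97X-D/def2-SVP//B3LYP-D3(BJ)/def2-SVP in the gas phase.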